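`C/[C:3](O)=[C:8](/C)[C@H:7](N)[OH:5]>>C[C:3](O)([OH:5])/[C:8](C)=[CH:7]/N` Read off the structures, one bond forms, C3-O5, and one bond breaks, C7-O5. As drawn, the reactant is an enol whose double bond carries a carbon with an amino group and a hydroxyl group; the product holds two hydroxyl groups on one carbon beside an enamine double bond. The hydroxyl group hops across three carbons, and the reacting atoms form a ring of four atoms at the transition state.

In e, and in the order reactant end of the path, transition state, product end, the labelled atoms bear these IAO charges, at B3LYP-D3(BJ)/def2-SVP: C3 0.22, 0.37, 0.41; C8 -0.11, -0.15, -0.12; C7 0.19, 0.13, -0.03; O5 -0.56, -0.84, -0.55. O5 is the oxygen of the travelling hydroxyl group, bonded to the amino-bearing carbon on the left of the arrow and to the enol carbon on the right, and of the three places it is at the transition state that O5 is most negative: by 0.28 e against the reactant end of the path, by 0.29 e against the product end. C3 is the enol carbon, which bears a methyl group and its own hydroxyl group, and the largest shift toward positive charge among the labelled atoms on the way to the transition state is C3's: 0.15 e.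

Again reactant end, transition state, product end of the path: the Wiberg orders (IAO basis, at B3LYP-D3(BJ)/def2-SVP) of the bonds that change: C3-O5 0.01, 0.26, 0.95; C7-O5 0.92, 0.28, 0.01; C3-C8 1.74, 1.36, 0.97; C7-C8 0.98, 1.32, 1.74. C7-O5 is the bond from the hydroxyl oxygen to the carbon that keeps the amino group, and C3-O5 is its replacement at the enol carbon; at the transition state C7-O5, which breaks, has gone through 70% of its change in bond order, the most among the bonds that form or break, and C3-O5, which forms, through 26%, the least. In the mode that belongs to the single imaginary frequency of 421i cm-1 at the transition state, C7-O5 and C3-O5 share the stretching of the two forming and breaking bonds about evenly: 50% and 50%. Added up over the changing bonds that end at one atom, the Wiberg orders at the reactant end of the path, at the transition state and at the product end come to: O5 (C3-O5 and C7-O5): 0.93, 0.54, 0.96, lowest at the transition state; C3 (C3-O5 and C3-C8): 1.75, 1.62, 1.92, lowest at the transition state. Of every 100 labelled atoms, in the steps computed for this set as this one was, that have two or more changing bonds and are more negative at the transition state than at either end of the path, the sum of these bonds' orders is lowest at the transition state, by 0.10 or more against both ends, in 95, neither lowest nor highest by that much in 5, and highest in 0; O5 is one of the 95 with the lowest sum at the transition state. For this hydroxyl hop from C7 to C3 the calculation gives a 47.6 kcal/mol barrier in electronic energy above the minimum at the reactant end of the path at ωB97M-V/def2-TZVP//B3LYP-D3(BJ)/def2-SVP in the gas phase.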